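`C[C:9](=[CH2:2])[CH-:5][N+:8](c1cccc(C#N)c1)=[CH2:6]>>C[C:9]1=[CH:5][N:8](c2cccc(C#N)c2)[CH2:6][CH2:2]1`

`COc1ccc([N+:8]([CH-:5][C:9](C)=[CH2:2])=[CH2:6])cc1>>COc1ccc([N:8]2[CH:5]=[C:9](C)[CH2:2][CH2:6]2)cc1`

The two reactions shown share their class: either one, taken from left to right as drawn, is a 1,5-electrocyclisation of a C-vinyl azomethine ylide.

Common to both reactions is a chain of five atoms, C2, C9, C5, N8 and C6 in that sequence, and the bonds that change are the same in each. On the left-hand side, the 3-cyanophenyl member and the 4-methoxyphenyl member are each an open-chain ylide: N8 carries a formal positive charge and a double bond to the terminal methylene carbon C6, C5 carries a formal negative charge, and C9 bears a methyl group and a double bond to the terminal methylene carbon C2. On the right-hand side, each member is a neutral five-membered ring. C6-C2 is the new bond, joining the two ends of the chain. C5-C9 rises to a double bond, while N8-C6 and C9-C2 each drop to a single bond, and the formal charges on N8 and C5 are gone. The group that differs is the aryl group on N8, an atom whose bonds change, and it stands there on both sides. The substituent that tells the two apart sits further off on that ring: a cyano group meta to the carbon bonded to N8 in the 3-cyanophenyl member, a methoxy group para to that carbon in the 4-methoxyphenyl member.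

Lower means more negative or less positive, and a lower member is named only where the two differ by more than 1.0 kcal/mol; right-hand side less left-hand side, taken between the reactant and the product, each at its lowest located minimum: that is either member's reaction energy; neither kind of energy has structures of its own: structures and harmonic frequencies are those of B3LYP-D3(BJ)/def2-SVP; neither the level nor the medium changes: each number is a reaction energy at B3LYP-D3(BJ)/def2-SVP in the gas phase; in the free energies the temperature is 298.15 K and each molecule is an ideal gas at 1 atm. In electronic energy, -48.0 kcal/mol is computed as the reaction energy of the 3-cyanophenyl member, -43.1 kcal/mol as that of the 4-methoxyphenyl member: a difference of 4.9 kcal/mol, and the 3-cyanophenyl member lies lower. In free energy the reaction energy of the 3-cyanophenyl member is -45.7 kcal/mol and that of the 4-methoxyphenyl member -41.1 kcal/mol; the two differ by 4.6 kcal/mol, with the 3-cyanophenyl member the lower. The difference, the 4-methoxyphenyl member's reaction energy less the 3-cyanophenyl member's, is itself a reaction energy: that of a formal exchange, the 4-methoxyphenyl member's reaction run forwards and the 3-cyanophenyl member's run backwards. The shifts from electronic energy to free energy are +2.3 kcal/mol (the 3-cyanophenyl member) and +2.0 kcal/mol (the 4-methoxyphenyl member); the difference was +4.9 kcal/mol and becomes +4.6 kcal/mol: a change of 0.3 kcal/mol. From 78 reactions of this class 122 pairs were formed and counted: one reaction energy shifts by 2.7 kcal/mol and a pair's difference by 0.3 kcal/mol (median sizes); in eight pairs out of ten the difference changes by 0.9 kcal/mol at most; for the 107 pairs that can be ranked in electronic energy, the ranking in free energy is the same in 100, reversed in none and too close to call in 7; this pair was itself counted. For a pair of the class that was not counted, estimate the difference in free energy by the one in electronic energy; eight times out of ten the two lie within 0.9 kcal/mol; of the 107 ranked pairs the ranking survives in 100; single reaction energies are shifted at least twice as much, 2.7 kcal/mol against 0.3 kcal/mol in the median; the 0.9 kcal/mol reflects how the differences scatter, not how accurate the harmonic treatment is. For this pair the rule is off by 0.3 kcal/mol, a miss within the 0.9 kcal/mol that covers eight pairs in ten; and the 3-cyanophenyl member keeps the lower reaction energy from electronic energy to free energy.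

How often such an estimate holds was counted on some computed cases of the class; for further cases it may hold less often.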